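Look first at what sits on the reacting atoms in `CC[C:3]#[N+:1][CH2-:7].COC(OC)[C:9]#[C:4]C>>CC[C:3]1=[N:1][CH2:7][C:4](C)=[C:9]1C(OC)OC`. As drawn, from left to right, this step is a 1,3-dipolar cycloaddition of a nitrile ylide to an alkyne. Partner A is `[CH2-:7][N+:1]#[C:3]CC`, which bears N1, C3 and C7, and partner B is `C[C:4]#[C:9]C(OC)OC`, which bears C4 and C9. In partner A, C3 carries an ethyl group and is triple-bonded to N1, which bears the formal positive charge. C7, on the other side of N1, is a methylene end with the formal negative charge. In partner B, the triple bond C9-C4 has a methyl group on C4. C9 carries a carbon with two methoxy groups and one hydrogen.

Which bonds have to change? Two bonds form, C3-C9 and C7-C4. So C7 goes to the carbon with the methyl group, and C3 goes to the carbon next to the methoxy groups. The bonds C9-C4 and C3-N1 go from triple to double as drawn. The product is a five-membered ring containing one nitrogen.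

What would you predict from these structures alone? The forecaster reasoned that the occupied orbital of partner A would meet the vacant orbital of partner B, with the largest coefficients on C7 and C4, but was probably mistaken about C7, since in such a nitrile ylide that occupied orbital is usually largest on the nitrile carbon, C3. The forecaster concluded that C7-C4 would stand ahead of C3-C9 at the transition state and would be the shorter bond. The forecaster judged that the high reactivity of partner A should offset the lack of strong activation in partner B.

So what does the transition state look like? The optimised structure has 2.44 Å for C3-C9 and 2.57 Å for C7-C4 at the transition state. The forecast of 2.45 Å for C3-C9 is 0.01 Å longer than the calculated value and counts as a hit. On the bond at the methylene end, the forecast of 2.20 Å for C7-C4 is 0.37 Å shorter than the calculated value. For comparison, take C3-C9 at 1.49 Å at the product end of the path and C7-C4 at 1.51 Å.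

How far has each new bond come? You need one convention here: the charges are IAO charges and the bond orders are of Wiberg's kind, in the IAO basis, at B3LYP-D3(BJ)/def2-SVP. C3-C9 has covered 18% of the way to its product bond order at the transition state, and C7-C4 has covered 18% of the way to its product bond order. The bond order of C3-C9 at the transition state, 0.19, and that of C7-C4, 0.19, are about the same. The bonds already there show C9-C4 with a bond order of 2.58 at the transition state and C7-N1 with a bond order of 1.46. Regarding the balance between the two new bonds, the blind forecast that C7-C4 would be further along than C3-C9 at the transition state does not hold: at the transition state, C7-C4 and C3-C9 are about equally far along. Where does that put the saddle point between reactants and product? This is an early transition state, and along the path the bonds change in one stage. Which partner gives electrons? Partner A has given up 0.12 e of charge at the transition state, and partner B has taken up 0.12 e of charge at the transition state.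

Now to energy. What follows is electronic energy at ωB97M-V/def2-TZVP on geometries from B3LYP-D3(BJ)/def2-SVP in the gas phase, with each barrier counted from the separated molecules, wherever nothing else is named. What does it cost to bend each partner into shape? The electronic distortion energy of partner B at B3LYP-D3(BJ)/def2-SVP in the gas phase, 6.1 kcal/mol, is smaller than that of partner A, 9.2 kcal/mol. Against that cost stands an electronic interaction energy of -13.6 kcal/mol between the two distorted partners at the transition state at B3LYP-D3(BJ)/def2-SVP in the gas phase. So how high is the barrier? The calculation gives a barrier of 5.1 kcal/mol above the separated molecules, in electronic energy at ωB97M-V/def2-TZVP//B3LYP-D3(BJ)/def2-SVP in the gas phase. The blind forecast of 7.0 kcal/mol for the barrier in electronic energy above the separated molecules at ωB97M-V/def2-TZVP//B3LYP-D3(BJ)/def2-SVP in the gas phase lies 1.9 kcal/mol over the calculated value and counts as a hit. And where does the step end? The path closes with a reaction energy of -99.7 kcal/mol between the separate, relaxed molecules of the two sides, in electronic energy at ωB97M-V/def2-TZVP//B3LYP-D3(BJ)/def2-SVP in the gas phase.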